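What sits at the reacting atoms can be read off the step as drawn: `CC(C)[C:7]([CH-:3][N+:4](C)=[CH2:5])=[C:1](C)[CH3:2]>>CC(C)/[C:7](=[CH:3]/[N:4](C)[CH3:5])[C:1](C)=[CH2:2]`.

The step drawn here, read from left to right, is a [1,6] shift of hydrogen from a methyl group, cis to the dipole on the far carbon of the vinyl group, to the methylene end of a vinyl azomethine ylide, giving an N-methyl-1-aminodiene.

What stands on the left? One molecule, the ylide, carrying formal charges of both signs. The positive formal charge stands on N4, which also bears a methyl group. The negative formal charge stands on C3.

Which atom gives up the hydrogen? C2 is a methyl carbon on C1, and H2 is one of its three hydrogens. A second methyl group stands on C1, and an isopropyl group stands on C7.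

Which atom takes the hydrogen? C5, the methylene end, is joined to N4 by a double bond and carries two hydrogens of its own.

Which bonds are new, and which are gone? H2-C5 forms, and this new bond turns C5 into a methyl group on N4. H2-C2 breaks, and C2 is left as a methylene end.

What becomes of the bonds between these two ends? C2-C1 rises to a double bond. C1-C7 drops to a single bond. C7-C3 rises to a double bond. N4-C5 drops to a single bond.

What stands on the right? One neutral molecule, the aminodiene, whose diene runs from C2 to C3, with N4 as an amine nitrogen on C3.

In this class one molecule becomes another; energies, geometries and harmonic frequencies alike come from B3LYP-D3(BJ)/def2-SVP, gas phase; the two reaction energies told here are taken between the reactant and the product, each at its lowest located minimum, as the product side's energy less the reactant side's.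

This step's reaction energy is -21.6 kcal/mol in electronic energy and -20.7 kcal/mol with zero-point energy: a correction of +0.9 kcal/mol.

Zero-point energy is what vibrations hold even at absolute zero, and the correction is its change from the reactant side to the product side; as many molecules leave as entered, and what changes is how stiff the vibrations are.

Taking every class together, over 17,607 computed steps in which one molecule becomes another, none larger than 26 non-hydrogen atoms, the corrections centre on a median of 0.0 kcal/mol, with four in five between -0.9 kcal/mol and +1.9 kcal/mol; so the rule by the count of molecules reads, for a step of no known class: its electronic reaction energy unchanged, with 1.9 kcal/mol as the margin.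

The 127 steps counted for this class have their median correction at +1.0 kcal/mol, and four in five of the corrections lie between +0.6 kcal/mol and +1.6 kcal/mol; this step's own correction lies inside that range.

The class's rule gives a further step's reaction energy with zero-point energy as its electronic reaction energy plus 1.0 kcal/mol, and its margin is 0.6 kcal/mol, and at least four in five of the counted corrections lie that near the median; both margins are on the correction between the two kinds of energy, neither on the level's own error; a class whose margin is over half of its median (0.6 kcal/mol on 1.0 kcal/mol) settles the correction's sign in four cases of five and leaves its size between +0.6 kcal/mol and +1.6 kcal/mol: the sign carries over, the amount does not.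

Here the rule by the count of molecules leaves -21.6 kcal/mol as it stands, and the calculation gives -20.7 kcal/mol: a gap of 0.9 kcal/mol, inside that rule's margin of 1.9 kcal/mol.

With the class's median instead, -21.6 kcal/mol plus 1.0 kcal/mol makes -20.6 kcal/mol, 0.1 kcal/mol away from the computed -20.7 kcal/mol, inside the class's margin of 0.6 kcal/mol; on this step the class's rule is the closer of the two.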